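`C/[CH:4]=[CH:6]\CC#N.Clc1ccc([C:1](=[O:9])[O:8][OH:7])cc1>>C[C@H:4]1[C@@H:6](CC#N)[O:7]1.Clc1ccc([C:1]([OH:9])=[O:8])cc1`

`C/[CH:4]=[CH:6]\Cl.Clc1ccc([C:1](=[O:9])[O:8][OH:7])cc1>>C[C@@H:4]1[C@H:6](Cl)[O:7]1.Clc1ccc([C:1]([OH:9])=[O:8])cc1`

Each of the two reactions drawn here, read from left to right, is an epoxidation of an alkene by a peracid (the Prilezhaev reaction).

In the cyanomethyl member and the chloro member alike, the oxidant is para-chloroperbenzoic acid: a benzene ring with a chlorine atom on one carbon and the peracid group on the carbon opposite. In that group C1 carries a doubly bonded O9 and a single bond to O8, O8 is joined to O7, and O7 carries the hydrogen H7. Each alkene has the double bond C4-C6, with a methyl group on C4.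

The bond changes are the same in both members. O7 goes over to the alkene: C4-O7 and C6-O7 form, and O7-O8 breaks. H7 moves across the peracid group: O7-H7 breaks and H7-O9 forms. C4-C6 drops to a single bond, C1-O9 drops to a single bond, and O8-C1 rises to a double bond.

The one changed group stands on C6, an atom that gains a bond to O7. In the cyanomethyl member C6 carries a methylene group, and that methylene carries the cyano group. In the chloro member a chlorine atom is bonded straight to C6.

Each member gives para-chlorobenzoic acid and an epoxide, a three-membered ring of two carbons and one oxygen. The epoxide keeps the methyl group on C4 and the changed group on C6.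

The kind of energy and the medium stay the same throughout: electronic energy, in the gas phase; no lower barrier is named where the two lie within 1.0 kcal/mol; the geometries come from B3LYP-D3(BJ)/def2-SVP for both levels; the two barriers have one kind of zero: the separated molecules.

For the cyanomethyl member the barrier at M06-2X/def2-TZVP is 26.5 kcal/mol, for the chloro member it is 28.9 kcal/mol: the two lie 2.4 kcal/mol apart, and the cyanomethyl member has the lower barrier.

The barriers at ωB97M-V/def2-TZVP are 22.4 kcal/mol for the cyanomethyl member and 25.0 kcal/mol for the chloro member; the gap is 2.6 kcal/mol, and the lower barrier is the cyanomethyl member's.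

Between M06-2X/def2-TZVP and ωB97M-V/def2-TZVP the two barriers move by -4.1 kcal/mol (the cyanomethyl member) and -3.9 kcal/mol (the chloro member); the gap between the two, counted as the chloro member's barrier less the cyanomethyl member's, changes from +2.4 kcal/mol to +2.6 kcal/mol, by 0.2 kcal/mol.

With 570 pairs of 412 reactions of this class counted, a gap moves by 0.2 kcal/mol in the median where a barrier moves by 4.1 kcal/mol (sizes alone), and by 0.5 kcal/mol or less in eight pairs of ten; 443 of the pairs have a gap that is called at M06-2X/def2-TZVP: at ωB97M-V/def2-TZVP the order is kept in 422 of these, turned round in none and too close to call in 21; this pair is one of those counted.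

Should a further pair of this class come up, carry the gap over from M06-2X/def2-TZVP to ωB97M-V/def2-TZVP unchanged and allow 0.5 kcal/mol, which covers eight cases of ten; a single barrier is another matter: its median move, 4.1 kcal/mol, is at least twice the gap's, 0.2 kcal/mol; the 0.5 kcal/mol comes from the spread of the gaps' moves and holds nothing of the error of either level.

Worked on this pair: a move of 0.2 kcal/mol, within the 0.5 kcal/mol that eight of ten keep; and the order stands: the lower barrier is the cyanomethyl member's at M06-2X/def2-TZVP and at ωB97M-V/def2-TZVP.

How often such an estimate holds was counted on some computed cases of the class; for further cases it may hold less often.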